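The forecaster saw the drawn structures, the bonds that change, the level and the medium, and it saw no number of the calculation. It had this reaction before it: `O1[C@H](c2cc(c(cc2)O)O)[C@H](OC(=O)c2ccccc2)Cc2[c:5](O[C@H]3[C@H](O)[C@@H](O)[C@@H]([C@H](O3)CO)O)[cH:9][c:3](O)cc21.[CH3:2]>>C([C@@H]1[C@H]([C@H](O)[C@H]([C@@H](O1)O[C:5]1C2C[C@H]([C@@H](c3ccc(c(O)c3)O)OC=2C=[C:3]([C@H:9]1[CH3:2])O)OC(=O)c1ccccc1)O)O)O`.

The step is an addition of a small carbon radical to a ring carbon of a six-membered aromatic ring.

Which bonds change? In the substrate C9 carries a hydrogen and stands between C3, which bears a hydroxyl group, and C5, which bears the oxygen of the sugar. In the product C9 carries that hydrogen and the methyl carbon C2. C9-C2 is the one new bond. In the same step, C5-C9 and C9-C3 each drop to a single bond. The product is drawn with its unpaired electron on C5.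

How high should the climb be? The forecaster reasoned that the methyl radical would be close to neutral in polarity. It expected little polar help at the transition state from the oxygens around C9. The forecaster thought that the oxygen lone pairs on C3 and C5 should ease the developing radical a little. Slight hindrance from the sugar ether next to C9 should offset this gain. The forecaster expected a barrier near that of methyl addition to plain benzene.

How long should the forming bond be? The forecaster reasoned that the strong new bond would largely pay for the loss of the ring's aromatic character. It expected an early transition state with a long forming bond.

How high is the climb in the calculation? Counting starts at the separate molecules, with gas-phase electronic energy. Both energies and geometries were computed with a neural network potential named OrbMol v2. For the methyl radical adding to C9, the calculation finds a barrier of 7.8 kcal/mol. The blind guess of 8.0 kcal/mol for the barrier ended up 0.2 kcal/mol too high. A single starting conformer lies behind the barrier.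

What is the energy balance of the step? The addition shows a reaction energy that comes to -16.3 kcal/mol between the separate, relaxed molecules of both sides.

What do the two sides look like? The ring of the substrate has C5-C9 of length 1.39 Å at the path's reactant end, with C9-C3 of length 1.39 Å at the reactant end of the path. The opposite side of the step has C5-C9 of length 1.50 Å in the path's last minimum, with C9-C3 of length 1.50 Å at the product end of the path and C9-C2 measuring 1.54 Å at the product end of the path.

And the saddle point between them? The ring there has a C5-C9 separation of 1.42 Å at the transition state, with a C9-C3 length of 1.42 Å at the transition state. The forming bond appears as C9-C2 measuring 2.14 Å at the saddle. The forecast of 2.29 Å for C9-C2 turned out 0.15 Å too long. The potential aims to copy ωB97M-V/def2-TZVPD. The energy of the separated reactants was raised by four tenths of a kcal/mol, to agree with DFT on like steps.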